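Both reactions join the same carbene to an alkyne that bears a trifluoromethyl group at one end of its triple bond, and they differ in the group at the other end. One case, with the (trimethylsilyl)methyl group, is drawn as `[Cl:4][C:7][Cl:2].C[Si](C)(C)C[C:5]#[C:1]C(F)(F)F>>C[Si](C)(C)C[C:5]1=[C:1](C(F)(F)F)[C@@:7]1([Cl:4])[Cl:2]`. The other, with the isopropyl group, is drawn as `[Cl:4][C:7][Cl:2].CC(C)[C:5]#[C:1]C(F)(F)F>>CC(C)[C:5]1=[C:1](C(F)(F)F)[C@:7]1([Cl:4])[Cl:2]`. In each, the carbene carbon C7 bears the two chlorine atoms, C1 bears the trifluoromethyl group, and C5 bears the group that varies. C7-C5 and C7-C1 are the two new bonds. Each product is a cyclopropene, a three-membered ring with both chlorine atoms on its saturated carbon.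

The change therefore sits directly on an atom that gains a bond. In the isopropyl member, the carbon attached to C5 bears two methyl groups. In the (trimethylsilyl)methyl member, the atom attached to C5 is a methylene carbon, and silicon stands two bonds away from C5, with three methyl groups of its own. C1 and C7 keep the same substituents in both reactions.

What does this exchange do to the barrier? Does its reach stop at C7-C5, the new bond at the substituted atom, or does it extend to C7-C1? Do the charges on the three ring atoms respond, and does the energy of the whole step shift?

For the energies, the level is ωB97M-V/def2-TZVP//B3LYP-D3(BJ)/def2-SVP in the gas phase and the energies are given in electronic energy, unless something else is named; a barrier is counted from the complex of the two partners. On the height of the barrier, from the isopropyl member to the (trimethylsilyl)methyl member the barrier in electronic energy above the complex of the two partners at ωB97M-V/def2-TZVP//B3LYP-D3(BJ)/def2-SVP in the gas phase goes up by 1.6 kcal/mol, from 7.7 kcal/mol to 9.3 kcal/mol.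

Now the two saddle points. The charges are IAO charges and the bond orders are of Wiberg's kind, in the IAO basis, at B3LYP-D3(BJ)/def2-SVP. The transition state is early in both members. The bond to ask about at the outset is C7-C5, at the atom that bears the varied group, and then C7-C1, at the atom that bears the trifluoromethyl group. How far has each come in the two members, how evenly do they change, and what charge stands on C7, C5 and C1? The two members are about the same in the mean share of their change in bond order that the two forming bonds have made, the charge on C7, the charge on C5, the charge on C1 and the synchronicity, all at the transition state.

Where does the step end? Both paths close the same ring, with the same trifluoromethyl group and the same two chlorine atoms on it. The reaction energy in electronic energy between the minima at the two ends of the path at ωB97M-V/def2-TZVP//B3LYP-D3(BJ)/def2-SVP in the gas phase for the isopropyl member, -63.2 kcal/mol, and that for the (trimethylsilyl)methyl member, -63.4 kcal/mol, are about the same.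

A last look goes back to the barrier. The pair starts with a barrier of 4.0 kcal/mol in electronic energy above the complex of the two partners at B3LYP-D3(BJ)/def2-SVP in the gas phase for the isopropyl member. Beside it stands a barrier of 4.4 kcal/mol in electronic energy above the complex of the two partners at B3LYP-D3(BJ)/def2-SVP in the gas phase for the (trimethylsilyl)methyl member.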